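Here is what we put on the board this morning: `CC[C:7]#[N+:8][O-:1].CS(=O)(=O)[C:6](C)=[CH2:2]>>CC[C:7]1=[N:8][O:1][C@@:6](C)(S(C)(=O)=O)[CH2:2]1`. The forecaster thought at once of the two ends of the dipole reaching across the double bond to close a five-membered ring. The step drawn here, read from left to right, is a 1,3-dipolar cycloaddition of a nitrile oxide to an alkene. Partner A is `CC[C:7]#[N+:8][O-:1]`, which bears O1, C7 and N8, and partner B is `[CH2:2]=[C:6](C)S(C)(=O)=O`, which bears C2 and C6.

Let us read the drawing slowly before we touch any number. In partner A, C7 carries the ethyl group and is bonded to N8, and N8 is bonded to the terminal oxygen O1. In partner B, C2 is a bare methylene end, while C6 carries a methyl group and the methylsulfonyl group. The new bonds are C7-C2 and O1-C6, and C6 is quaternary in the product.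

Now we follow the forecaster's reasoning toward a barrier. The forecaster reasoned that the sulfonyl group would pull electron density out of the double bond. That pull should lower the acceptor orbital of the alkene and should strengthen its interaction with the donor orbital of the dipole. The barrier should come down on that account. The groups on C6 would have to splay back as the oxygen approaches, and that should cost energy. The forecaster judged the barrier from the balance of these two effects.

Then we come to the lengths of the two forming bonds. The forecaster expected the carbon-carbon bond to run ahead of the carbon-oxygen bond. C7 was mistaken for the more nucleophilic end of the dipole, which in a nitrile oxide is the oxygen, and C2 was thought to be the more electrophilic end of the alkene. On that reasoning, C7-C2 should be well shortened at the saddle point, while O1-C6 should still linger at long range. Last comes the look of the saddle point. The forecaster reasoned that a strongly exothermic addition should have an early transition state. Both forming bonds should still be long there, and the alkene should be only modestly pyramidalized.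

Now to the calculation, and we take it one item at a time. In the calculation, the path has a single stage, and the saddle point on it has a single imaginary frequency of 411i cm-1. We can ask which motion that mode carries. Of the stretching of the two forming bonds in the imaginary mode, C7-C2 makes up 72%.

Next we write the frontier orbitals on the board. One pairing uses the HOMO of partner A at -6.8 eV at B3LYP-D3(BJ)/def2-SVP and the LUMO of partner B at -1.0 eV at B3LYP-D3(BJ)/def2-SVP. The opposite pairing uses the HOMO of partner B at -7.7 eV at B3LYP-D3(BJ)/def2-SVP and the LUMO of partner A at 0.6 eV at B3LYP-D3(BJ)/def2-SVP. The gap from the HOMO of partner A to the LUMO of partner B at B3LYP-D3(BJ)/def2-SVP, 5.8 eV, is smaller than the gap from the HOMO of partner B to the LUMO of partner A at B3LYP-D3(BJ)/def2-SVP, 8.3 eV.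

Before we speak of energies, we fix our convention: unless something else is named, barriers are counted from the separated molecules and given in electronic energy, in the gas phase, at ωB97M-V/def2-TZVP//B3LYP-D3(BJ)/def2-SVP. Let us ask what each partner gives up in shape on the way to the saddle point. The electronic distortion energy of partner B at B3LYP-D3(BJ)/def2-SVP in the gas phase, 6.6 kcal/mol, is smaller than that of partner A, 18.2 kcal/mol. Between the bent partners we then have an electronic interaction energy of -20.5 kcal/mol between the two distorted partners at the transition state at B3LYP-D3(BJ)/def2-SVP in the gas phase. Across the whole step the calculation has a reaction energy of -52.6 kcal/mol in electronic energy between the separate, relaxed molecules of the two sides at ωB97M-V/def2-TZVP//B3LYP-D3(BJ)/def2-SVP in the gas phase.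

How high is the climb itself? One figure for it is a barrier that comes to 4.2 kcal/mol in electronic energy above the separated molecules at B3LYP-D3(BJ)/def2-SVP in the gas phase. Our reference figure is a barrier that comes to 10.1 kcal/mol in electronic energy above the separated molecules at ωB97M-V/def2-TZVP//B3LYP-D3(BJ)/def2-SVP in the gas phase. The blind forecast of 11.5 kcal/mol for the barrier in electronic energy above the separated molecules at ωB97M-V/def2-TZVP//B3LYP-D3(BJ)/def2-SVP in the gas phase turned out 1.4 kcal/mol too high, which counts as a hit.

Let us go to the geometry of the saddle point and take the carbon end to begin with. The optimised structure has C7-C2 at 2.15 Å at the transition state. The forecast of 2.12 Å for C7-C2 turned out 0.03 Å too short, which counts as a hit. At the oxygen end we read O1-C6 at 2.38 Å. The forecast of 2.50 Å for O1-C6 turned out 0.12 Å too long, which counts as a hit. For scale, we write beside these C7-C2 at 1.51 Å at the product end of the path and O1-C6 at 1.42 Å.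

Lengths are one ruler, and the electrons are another. By bond order is meant the Wiberg bond order in the IAO basis, by charge the IAO charge, at B3LYP-D3(BJ)/def2-SVP. How far have the forming bonds come? The computed structure has a C7-C2 bond order of 0.32 at the transition state and an O1-C6 bond order of 0.19. The neighbouring bonds of the ring-to-be carry a C7-N8 bond order of 2.12, a C2-C6 bond order of 1.62 and an N8-O1 bond order of 1.38. Put on a common scale, C7-C2 stands at 32% of its change in bond order, and O1-C6 stands at 20% of its change in bond order. The two forming bonds have made 26% of their change in bond order on average, and the calculation has a synchronicity of 0.78 at the transition state. The blind forecast that the transition state would be early holds: this is an early transition state.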